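The forecaster could see the two drawn molecules, the bonds that change, the level of theory and the medium; it could see no energy, no distance and no bond order. As drawn, partner A is `C[N-:6][N+:9]#[C:5]C(F)(F)F`, which bears C5, N6 and N9, and partner B is `[CH2:8]=[CH:2]C(N)=O`, which bears C2 and C8. In partner A the carbon C5 bears the trifluoromethyl group and is triply bonded to N9, which carries the formal positive charge, while N6 bears a methyl group and the formal negative charge. In partner B the methylene end is C8, and C2 bears the amide group. The new bonds are C5-C8 and N6-C2, and with them a five-membered ring closes, giving `CN1N=C(C(F)(F)F)C[C@@H]1C(N)=O`.

The forecaster reasoned that the trifluoromethyl group would draw electron density from C5 and make it the electrophilic end of its molecule. It reasoned that the amide group would draw density from C2, and so mistook the open carbon C8, which the amide in fact makes the electrophilic end of the alkene, for the nucleophilic end. From this pairing of ends the contact C5-C8 was expected to be the tighter of the two at the saddle point. The forecaster thought that N6-C2 would stay the longer contact, since that bond should have to form at the substituted carbon. For the barrier the forecaster argued that both molecules would be poor in electrons, so that their frontier orbitals should suit each other only moderately. The forecaster concluded that the barrier would stand somewhat above that of an addition to an electron-rich alkene. The reaction was expected to release much energy, and the forecaster inferred that this would pull the saddle point toward the reactant side.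

Geometry comes before energy. In the optimised saddle point the reacting atoms form a ring of five atoms, the amide carbonyl group is s-trans to the reacting double bond beside it, and the vibrational analysis yields a single imaginary frequency of 242i cm-1. The carbon-carbon contact there appears as a C5-C8 distance of 2.34 Å at the transition state. On that contact, the forecast of 2.15 Å for C5-C8 came out 0.19 Å too short. The nitrogen-carbon contact appears as an N6-C2 distance of 2.54 Å. The forecast of 2.55 Å for N6-C2 came out 0.01 Å too long, which counts as a hit. At the far end of the path the ring has a C5-C8 distance of 1.51 Å at the product end of the path and an N6-C2 distance of 1.47 Å.

The next question is how high the saddle point lies. As a convention, what follows is electronic energy at ωB97M-V/def2-TZVP on geometries from B3LYP-D3(BJ)/def2-SVP in the gas phase wherever nothing else is named, with each barrier counted from the separated molecules. The two frontier gaps can be set side by side: the gap from the HOMO of partner A to the LUMO of partner B at B3LYP-D3(BJ)/def2-SVP, 5.8 eV, is larger than the gap from the HOMO of partner B to the LUMO of partner A at B3LYP-D3(BJ)/def2-SVP, 5.5 eV. Splitting the energy of the saddle point into its parts, the 9.2 kcal/mol of electronic energy to distort partner A, the 3.3 kcal/mol of electronic energy to distort partner B and the electronic interaction energy of -13.8 kcal/mol between them add up to the barrier of -1.3 kcal/mol in electronic energy above the separated molecules at B3LYP-D3(BJ)/def2-SVP in the gas phase. For the choice of functional and basis set, keeping the structures of the saddle point and of the minima on both sides as B3LYP-D3(BJ)/def2-SVP gave them, the barrier in electronic energy above the separated molecules in the gas phase is -1.3 kcal/mol at B3LYP-D3(BJ)/def2-SVP, -2.1 kcal/mol at B3LYP-D3(BJ)/6-31G(d), 2.5 kcal/mol at B3LYP-D3(BJ)/def2-TZVP, 1.8 kcal/mol at ωB97X-D/def2-SVP and 4.1 kcal/mol at ωB97M-V/def2-TZVP. The height of the barrier: the blind forecast of 10.0 kcal/mol for the barrier in electronic energy above the separated molecules at ωB97M-V/def2-TZVP//B3LYP-D3(BJ)/def2-SVP in the gas phase came out 5.9 kcal/mol too high. The product side is given by a reaction energy in electronic energy between the separate, relaxed molecules of the two sides at ωB97M-V/def2-TZVP//B3LYP-D3(BJ)/def2-SVP in the gas phase that comes to -75.9 kcal/mol.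

What remains is how far the bonds have come at the saddle point. For the terms, by bond order is meant the Wiberg bond order in the IAO basis, by charge the IAO charge, at B3LYP-D3(BJ)/def2-SVP. In the calculation C5-C8 has made 23% of its change in bond order at the transition state, and N6-C2 has made 15% of its change in bond order. The computed mean says that on average the two forming bonds stand at 19% of their change in bond order. Among the bonds already present, the saddle point keeps a C5-N9 bond order of 1.97 and a C8-C2 bond order of 1.71. As for the place of the saddle point along the path, the blind forecast that the transition state would be early holds: the saddle point is early.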